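`FC(F)(F)[C:2]#[N+:8][O-:3].O=C1C=CC(=O)[CH:9]=[C:1]1F>>O=C1C=CC(=O)[C@@H:9]2[C:2](C(F)(F)F)=[N:8][O:3][C@:1]12F`

`FC(F)(F)[C:2]#[N+:8][O-:3].O=C1C=CC(=O)[CH:9]=[C:1]1Cl>>O=C1C=CC(=O)[C@H:9]2[C:2](C(F)(F)F)=[N:8][O:3][C@@:1]12Cl`

Taken from left to right as drawn, each of the two reactions is a 1,3-dipolar cycloaddition of a nitrile oxide to an alkene.

One atom on C1 separates the two reactions: the fluoro member carries a fluorine atom there, the chloro member a chlorine atom. The left-hand side of each reaction holds two molecules. One is the same nitrile oxide in both members: C2 bears the trifluoromethyl group and is triple-bonded to N8, and N8, with a formal positive charge, is bonded to O3, with a formal negative charge. The other is a six-membered carbon ring with two carbonyl groups and two carbon-carbon double bonds. One of these double bonds is C9-C1, with a hydrogen atom on C9 and the halogen on C1. The right-hand side of each reaction holds a single molecule. Two bonds form, C2-C9 and O3-C1, and they close a five-membered ring of C1, C9, C2, N8 and O3, fused to the six-membered ring through C9-C1. C9-C1 drops to a single bond, C2-N8 is a double bond on this side, and the formal charges on N8 and O3 are gone. Every pair of atoms bonded on the left-hand side is still bonded on the right-hand side. The halogen stands directly on an atom whose bonds change, on both sides. On the left-hand side, C1 is a doubly bonded ring carbon; on the right-hand side, C1 is a ring-fusion carbon that bears O3 as well as the halogen.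

The four numbers rest on the structures optimised at B3LYP-D3(BJ)/def2-SVP; a reaction energy is, for both members, the difference between the separate, relaxed molecules of the two sides, left-hand side subtracted from right-hand side; two reaction energies within 1.0 kcal/mol of each other are too close to call; otherwise the more negative one is named as the lower; gas phase and electronic energy are common to the four reaction energies. The fluoro member has a reaction energy of -42.8 kcal/mol at B3LYP-D3(BJ)/def2-SVP, the chloro member one of -37.9 kcal/mol; the fluoro member's reaction energy is the lower of the two, by 4.9 kcal/mol. At ωB97M-V/def2-TZVP, -51.1 kcal/mol is computed as the reaction energy of the fluoro member, -45.8 kcal/mol as that of the chloro member, so that the fluoro member lies 5.3 kcal/mol lower. Run the chloro member's reaction forwards and the fluoro member's backwards, on paper: the energy of that exchange is the chloro member's reaction energy less the fluoro member's. From B3LYP-D3(BJ)/def2-SVP to ωB97M-V/def2-TZVP, -8.3 kcal/mol is the shift of the fluoro member's reaction energy and -7.9 kcal/mol that of the chloro member's; the difference was +4.9 kcal/mol and becomes +5.3 kcal/mol: a change of 0.4 kcal/mol. In this class, where 935 pairs of 1,017 reactions are counted, the median sizes are 7.1 kcal/mol for the shift of a reaction energy and 0.5 kcal/mol for the change of a difference; in eight pairs out of ten the change stays at 1.1 kcal/mol or less; a lower member is named at B3LYP-D3(BJ)/def2-SVP in 676 pairs; at ωB97M-V/def2-TZVP that member stays lower in 588, gives way in none, and the call is too close in 88; this pair is one of the pairs counted for the class. On a further pair from this class, no correction is applied: the difference at B3LYP-D3(BJ)/def2-SVP is taken over at ωB97M-V/def2-TZVP, and eight times out of ten that misses by 1.1 kcal/mol or less; of the 676 ranked pairs the ranking survives in 588; for a single reaction energy the median shift is 7.1 kcal/mol: at least twice a difference's 0.5 kcal/mol; the accuracy of either level is not what these counts test. This pair's own difference changes by 0.4 kcal/mol between the two settings, within the rule's 1.1 kcal/mol; the fluoro member stays the lower member, at B3LYP-D3(BJ)/def2-SVP and at ωB97M-V/def2-TZVP.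

How often such an estimate holds was counted on some computed cases of the class; for further cases it may hold less often.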